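Every reacting carbon in `C[C:7](C#N)=[N+:8]=[N-:1].N#C[C:3]#[C:9]C#N>>C[C@:7]1(C#N)[N:8]=[N:1][C:9](C#N)=[C:3]1C#N` carries a cyano group as drawn: C7 bears one beside a methyl group, and C3 and C9 bear one each.

As drawn, from left to right, this step is a 1,3-dipolar cycloaddition of a diazo compound to an alkyne.

Which atoms does each molecule bring? The diazo compound `C[C:7](C#N)=[N+:8]=[N-:1]` brings a chain of three atoms: C7, N8 and N1. C7 is double-bonded to N8, and N8 is double-bonded to N1, with a formal plus charge on N8 and a formal minus charge on N1. C7 has no hydrogen on it. The alkyne `N#C[C:3]#[C:9]C#N` brings the triple bond C3-C9, with a cyano group at each end. Its two ends are the same as drawn, so either alkyne carbon can take the place of C3.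

Which bonds change between these atoms? Two bonds form. C7-C3 joins the carbon end of the diazo chain to one alkyne carbon, and N1-C9 joins the nitrogen end of that chain to the other alkyne carbon. C7-N8 drops to a single bond, and C3-C9 drops to a double bond. N8-N1 is drawn as a double bond on both sides of the arrow.

What is new in the product `C[C@:7]1(C#N)[N:8]=[N:1][C:9](C#N)=[C:3]1C#N`? It has a five-membered ring made of C7, N8, N1, C9 and C3, and it carries no formal charge. C7 now has four single bonds, to the methyl group, its cyano group, N8 and C3, and it is drawn as a stereocentre. C3 and C9 each bear a cyano group on the ring double bond.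

The geometries come from B3LYP-D3(BJ)/def2-SVP; the barriers, electronic energies in the gas phase, count from the separated molecules.

At B3LYP-D3(BJ)/def2-SVP this step's barrier is 10.5 kcal/mol, at ωB97M-V/def2-TZVP 11.9 kcal/mol: a move by +1.4 kcal/mol.

The 226 steps of its class computed alike show +3.7 kcal/mol in the median for that change, eight of ten between +2.8 kcal/mol and +6.4 kcal/mol: this step lies under the lower end of that span.

For a next step of this class computed alike: add the class's median to the barrier at B3LYP-D3(BJ)/def2-SVP and allow for 2.7 kcal/mol: so near the sum came to the barrier at ωB97M-V/def2-TZVP in eight of ten or more of these steps.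

For this step too the sum came within the allowance: 14.2 kcal/mol, 2.3 kcal/mol from its barrier at ωB97M-V/def2-TZVP.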